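`CC[C:5](C)=[N+:2]=[N-:7].FC(F)(F)[C:3]#[CH:4]`

The ring of atoms in which the bonds change runs through C5, N2, N7, C4 and C3, and you can trace it in the reaction as drawn: `CC[C:5](C)=[N+:2]=[N-:7].FC(F)(F)[C:3]#[CH:4]>>CC[C@@:5]1(C)[N:2]=[N:7][CH:4]=[C:3]1C(F)(F)F`. The step drawn here, read from left to right, is a 1,3-dipolar cycloaddition of a diazo compound to an alkyne.

What are you looking at on the left? The diazo compound is `CC[C:5](C)=[N+:2]=[N-:7]`, and its three reacting atoms stand in a chain: C5, then N2, then N7. N2 carries the positive formal charge and N7 the negative one. C5 is joined to N2 by a double bond, and N2 is joined to N7 by a double bond as well. The alkyne is `[CH:4]#[C:3]C(F)(F)F`, and its two reacting atoms are C3 and C4, joined by a triple bond.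

At the saddle point, these reacting atoms form a ring of five atoms. Which new bonds close it? There are two: C5-C3 forms at one end of the chain, and N7-C4 forms at the other. Nothing is marked as breaking in this step. Instead, C5-N2 drops to a single bond, and C3-C4 drops to a double bond. And N2-N7? It is drawn as a double bond on both sides of the arrow, so the drawing alone tells you nothing about it.

Now read the product, `CC[C@@:5]1(C)[N:2]=[N:7][CH:4]=[C:3]1C(F)(F)F`. Go around its ring and you meet C5, N2, N7, C4 and C3, then C5 again. N2 and N7 sit side by side, with C5 on one of them and C4 on the other.

What does this particular step bear at its reacting atoms? Start with C5: it carries a methyl group and an ethyl group, and it has no hydrogen. In the product, its four neighbours are the methyl group, the ethyl group, N2 and C3, four different groups on one carbon. Next, look at the alkyne. C3 bears the trifluoromethyl group, so three fluorine atoms sit on the carbon next to it. C4 bears a hydrogen and nothing else beyond the alkyne's own carbon. In the product, C4 keeps that hydrogen and C3 keeps the trifluoromethyl group.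

At B3LYP-D3(BJ)/def2-SVP in the gas phase: electronic energies, counted from the complex of the two partners; a bond's progress is the share made of its change in Wiberg bond order between the path's two ends. 9.5 kcal/mol is the barrier, -55.6 kcal/mol the reaction energy. The saddle point in numbers: C5-C3 2.36 Å (bond order 0.25) and N7-C4 2.29 Å (bond order 0.26). There the two forming bonds have come 23% of their way on the mean; in its class, 233 steps computed alike, the median is 27% and eight of ten lie between 23% and 30%: this step lies at the lower edge of that span, within a point of its end. Cut in two at their median reaction energy, -44.0 kcal/mol, these steps part so: the more downhill half has its saddle points at a median of 25%, the other half at 28%: in this class the bonds have come less far at the saddle points of the more downhill steps; this step is of the more downhill half. Three classes computed alike, in the order of their median reaction energies, each with that median and with the median of how far the bonds have come at its saddle points: this step's own class, 233 steps: -44.0 kcal/mol, 27%; 165 steps of the kind a hetero-Diels-Alder reaction of a heterodiene with an alkene: -29.0 kcal/mol, 35%; 408 steps of the kind a cheletropic loss of sulfur dioxide from a 3-sulfolene to a diene: +1.1 kcal/mol, 54%. Eight of ten or more of the steps of this step's class keep within 4 points of its median; allow for as much on a next step of the class; less far the more downhill that next step is. At the more reliable ωB97M-V/def2-TZVP the median reaction energy for the cheletropic loss of sulfur dioxide from a 3-sulfolene to a diene would be about +14 kcal/mol in place of +1.1 kcal/mol.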